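On seeing `[NH:1]=[C:7]=[CH:4][O:9][CH2:5][CH2:8]N` beside `[H]/[N:1]=[C:7](\[CH:4]=[O+:9]/[CH2-:5])[CH2:8]N`, the forecaster thought of an alkyl migration within one molecule. The drawn structures say what has to change. In the reactant the aminomethyl carbon C8 is bonded to C5, the methylene group on the ether oxygen O9. In the product C8 is bonded to C7, the middle carbon of the cumulated unit made of C4, C7 and N1. So C5-C8 breaks and C8-C7 forms. The reacting atoms C8, C5, O9, C4 and C7 make up a ring of five atoms at the saddle point. The product is drawn with a formal positive charge on O9 and a formal negative charge on C5.

The forecaster reasoned, mistakenly, that a saturated carbon shifting between two termini would be disfavoured by symmetry, though with a lone pair on O9 taking part this shift is symmetry-allowed. It reasoned that the migrating carbon would be partly bonded to both C5 and C7 at the saddle point, and, probably wrongly for a carbon that bears a stabilising amino group, that it would carry scant stabilisation of its own. The forecaster judged the charge separation drawn for the product to be a poor distribution of electrons. It thought that the new imine carbon would help only slightly, and, mistakenly, that the amino group on C8 would offer the migrating carbon no real support, though the nitrogen lone pair stabilises any radical or cationic character on that carbon. From this the forecaster concluded that the step should run strongly uphill and that the barrier should be large.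

On the geometry, the forecaster argued that a product lying high above the reactant should give a late transition state. The breaking bond was expected to be substantially stretched. The forming bond was expected to be fairly advanced, and it should be the shorter of the two.

The geometry of the saddle point comes next. The calculation gives 1.99 Å for C8-C7 and 2.20 Å for C5-C8 at the transition state. For what follows, the bond orders are of Wiberg's kind, in the IAO basis and the charges are IAO charges, at B3LYP-D3(BJ)/def2-SVP on the data set's geometries. The calculation gives a bond order of 0.50 for C8-C7 at the transition state and a bond order of 0.39 for C5-C8. On how far each has come: C8-C7 has made 50% of its change in bond order, and C5-C8 has made 61% of its change in bond order. As an average over both, the two forming and breaking bonds have made 56% of their change in bond order on average. The neighbouring bonds of the five-atom ring and the imine bond respond as well: in the drawings C4-O9 becomes a double bond and C4-C7 a single bond, and at the transition state the calculation gives a bond order of 1.21 for C5-O9, a bond order of 1.50 for C4-C7 and a bond order of 1.83 for N1-C7. The charges on the three carbons of the migration are found as C5 with a charge of -0.06 e, C8 with a charge of -0.19 e and C7 with a charge of 0.13 e.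

The energies need a convention: unless something else is named, an energy here is an electronic energy at B3LYP-D3/TZVP in the gas phase, and a barrier is counted from the reactant as the data set optimised it on its own. The energies are the RGD1 data set's own, at B3LYP-D3/TZVP; the set assigned the saddle point to this reaction with a trained classifier and reports no path followed from it at a DFT level; bond orders and charges are ours, at B3LYP-D3(BJ)/def2-SVP on the data set's geometries. For the climb the calculation gives a barrier of 69.6 kcal/mol in electronic energy at B3LYP-D3/TZVP in the gas phase (above the reactant as the data set optimised it on its own). For the balance between the two sides it gives a reaction energy of 28.6 kcal/mol in electronic energy at B3LYP-D3/TZVP in the gas phase (between the molecules of the two sides, each as the data set optimised it on its own). For the way back it gives a reverse barrier of 41.0 kcal/mol in electronic energy at B3LYP-D3/TZVP in the gas phase (above the product as the data set optimised it on its own).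

The verdicts can now be taken item by item. On the height of the saddle point: the blind forecast of 58.0 kcal/mol for the barrier in electronic energy at B3LYP-D3/TZVP in the gas phase (above the reactant as the data set optimised it on its own) came out 11.6 kcal/mol too low. On the forming bond: the blind forecast of 2.05 Å for C8-C7 at the transition state came out 0.06 Å too long, which counts as a hit. On the breaking bond: the forecast of 2.30 Å for C5-C8 came out 0.10 Å too long, which counts as a hit. On the position of the saddle point between the two sides: the blind forecast that the transition state would be late does not hold: the transition state is central.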